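`C=C(C(=O)OC)/[CH:4]=[CH:2]\[CH:6]=[CH:3]/[CH3:8]>>C=C(C(=O)OC)[CH2:4]/[CH:2]=[CH:6]\[CH:3]=[CH2:8]`

`C=C(OC)/[CH:4]=[CH:2]\[CH:6]=[CH:3]/[CH3:8]>>C=C(OC)[CH2:4]/[CH:2]=[CH:6]\[CH:3]=[CH2:8]`

The pair shown is made of two reactions of a single class: from left to right as drawn, a [1,5]-sigmatropic hydrogen shift each time.

The methoxycarbonyl member and the methoxy member share one open carbon chain, labelled C4, C2, C6, C3 and C8 in both, and one named hydrogen, H8. Each reaction has a single molecule on its left-hand side and a single molecule on its right-hand side. On the left-hand side, C8 is a methyl end that carries H8, and C4 is a doubly bonded carbon with one hydrogen. The double bonds of the chain are C2-C4 and C3-C6. On the right-hand side, C8 is a methylene end, and C4 is a saturated carbon with two hydrogens, the former H8 being one of them. The right-hand side has H8-C4, a bond absent from the left-hand side, and H8-C8 is gone. C8-C3 rises to a double bond, and C6-C2 rises to a double bond. C3-C6 drops to a single bond, and C2-C4 drops to a single bond. The one changed group is the methoxycarbonyl group of the first member, which is the methoxy group in the second. On each side it stands on an unlabelled carbon that also bears a methylene end. That carbon is bonded to C4, the group being attached next to an atom whose bonds change and on none of those atoms itself.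

The four numbers rest on the structures optimised at B3LYP-D3(BJ)/def2-SVP; what is compared throughout is the electronic reaction energy in the gas phase; reaction energies are ranked with their signs, the more negative being the lower, and not ranked at 1.0 kcal/mol or less apart; one definition serves both members: right-hand side less left-hand side, taken between the reactant and the product, each at its lowest located minimum.

At B3LYP/def2-SVP, 4.1 kcal/mol is computed as the reaction energy of the methoxycarbonyl member, 5.8 kcal/mol as that of the methoxy member; the methoxycarbonyl member's reaction energy is the lower of the two, by 1.7 kcal/mol.

For the reaction energy at B3LYP-D3(BJ)/def2-SVP the calculation returns 2.8 kcal/mol for the methoxycarbonyl member and 5.2 kcal/mol for the methoxy member, so that the methoxycarbonyl member lies 2.4 kcal/mol lower.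

Subtracting the methoxycarbonyl member's reaction energy from the methoxy member's gives the energy of a formal exchange: the methoxy member's reaction forwards, the methoxycarbonyl member's backwards.

The shifts from B3LYP/def2-SVP to B3LYP-D3(BJ)/def2-SVP are -1.3 kcal/mol (the methoxycarbonyl member) and -0.6 kcal/mol (the methoxy member); the difference between the two changes by 0.7 kcal/mol, from +1.7 kcal/mol to +2.4 kcal/mol.

The count for this class covers 146 pairs built from 105 reactions: signs aside, the median is 0.6 kcal/mol for a reaction energy's shift and 0.4 kcal/mol for a difference's change, and 0.8 kcal/mol bounds the change in eight pairs out of ten; of 77 pairs with a lower member at B3LYP/def2-SVP, that member is still the lower at B3LYP-D3(BJ)/def2-SVP in 68, the other one in none, and the call is too close in 9; that count includes this pair.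

For one more pair from the class, carry the difference at B3LYP/def2-SVP over unchanged; eight times out of ten the difference at B3LYP-D3(BJ)/def2-SVP lies within 0.8 kcal/mol of that; of the 77 ranked pairs the ranking survives in 68; for a single reaction energy the median shift is 0.6 kcal/mol, above the difference's 0.4 kcal/mol yet under two times that; what is measured is the change of level, not the error of either level.

This pair: a change of 0.7 kcal/mol in the difference, within the 0.8 kcal/mol that covers eight pairs in ten; and the methoxycarbonyl member keeps the lower reaction energy from B3LYP/def2-SVP to B3LYP-D3(BJ)/def2-SVP.

How often such an estimate holds was counted on some computed cases of the class; for further cases it may hold less often.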